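A: The forecaster pictured a cyclic arrangement of six atoms on seeing this step: `c1cncc([C@@H:7]([CH:3]=[CH2:8])[S:1][C:5]#[N:4])c1>>c1cncc(/[CH:7]=[CH:3]/[CH2:8][N:4]=[C:5]=[S:1])c1`.

B: What can anyone read off the drawing?

A: S1 sits between C7 and the cyano carbon C5. C7 also carries the pyridine ring and the vinyl group. On the right, the nitrogen N4 is attached to the terminal carbon C8, and sulfur is the end atom of the new cumulated group. S1-C7 breaks and N4-C8 forms. C5-S1 rises to a double bond, and N4-C5 drops from a triple to a double bond. C7-C3 rises to a double bond, and C3-C8 drops to a single bond.

A: The step drawn here, read from left to right, is a [3,3]-sigmatropic rearrangement of an allylic cyanate or thiocyanate to an isocyanate or isothiocyanate.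

B: What did the forecaster make of the two bonds that form and break?

A: The forecaster reasoned that the pyridyl group on C7 would stabilize partial positive or radical character at the carbon losing sulfur. It thought the terminal carbon would be the more reactive end for attack by the nitrile nitrogen. It expected a long, partly broken bond to sulfur and a long forming bond to nitrogen.

B: And the position of the transition state along the path?

A: The forecaster argued that the step should run downhill. It reasoned that the cumulated product should be the more stable one and should gain conjugation with the ring. The transition state should then lie on the reactant side, and the forecaster judged it early.

B: What about the height?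

A: The forecaster expected the weak carbon-sulfur bond to make the step easier than an all-carbon shift. It also expected the aryl group to bring the barrier down further.

B: Now the optimised structures. Start with the bond to sulfur.

A: The path starts from an S1-C7 distance of 1.90 Å at the reactant end of the path. The saddle point shows an S1-C7 distance of 2.66 Å at the transition state. The forecast of 2.50 Å for S1-C7 is 0.16 Å shorter than the calculated value.

B: And the bond to nitrogen?

A: The product has an N4-C8 distance of 1.43 Å at the product end of the path. The saddle point shows an N4-C8 distance of 2.24 Å at the transition state. The forecast of 2.25 Å for N4-C8 is 0.01 Å longer than the calculated value and counts as a hit.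

B: Now the look of the transition state.

A: The reacting atoms form a ring of six atoms there. The charges are IAO charges and the bond orders are of Wiberg's kind, in the IAO basis, at B3LYP-D3(BJ)/def2-SVP. The calculation has an S1-C7 bond order of 0.28 at the transition state and an N4-C8 bond order of 0.24. S1-C7 stands at 68% of its change in bond order, and N4-C8 stands at 24% of its change in bond order. On average the two forming and breaking bonds stand at 46% of their change in bond order. The blind forecast that the transition state would be early does not hold: this is a central transition state.

B: How does the path run between the two ends?

A: Along the path the bonds change in one stage. Along the path N4-C8 lags behind S1-C7.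

B: What do the other bonds of the ring look like at the saddle point?

A: The heteroatom side has a C5-S1 bond order of 1.50 at the transition state and an N4-C5 bond order of 2.43. The carbon side has a C7-C3 bond order of 1.42 and a C3-C8 bond order of 1.51.

B: And the sulfur atom itself?

A: The path starts from S1 with a charge of 0.21 e at the reactant end of the path. The saddle point shows S1 with a charge of -0.03 e at the transition state.

B: That leaves the energies. How high is the climb?

A: Barriers are counted from the minimum at the reactant end of the path; unless something else is named they are given in electronic energy, in the gas phase, at ωB97M-V/def2-TZVP//B3LYP-D3(BJ)/def2-SVP. Over the whole step the calculation arrives at a reaction energy in electronic energy between the minima at the two ends of the path at ωB97M-V/def2-TZVP//B3LYP-D3(BJ)/def2-SVP in the gas phase that comes to -7.4 kcal/mol. For the climb itself, keeping the structures of the saddle point and of the minima on both sides as B3LYP-D3(BJ)/def2-SVP gave them, the barrier in electronic energy above the minimum at the reactant end of the path in the gas phase is 12.2 kcal/mol at B3LYP-D3(BJ)/def2-SVP, 11.3 kcal/mol at B3LYP-D3(BJ)/6-31G(d), 21.3 kcal/mol at M06-2X/def2-TZVP, 20.5 kcal/mol at ωB97X-D/def2-SVP and 22.5 kcal/mol at ωB97M-V/def2-TZVP. The blind forecast of 24.0 kcal/mol for the barrier in electronic energy above the minimum at the reactant end of the path at ωB97M-V/def2-TZVP//B3LYP-D3(BJ)/def2-SVP in the gas phase lies 1.5 kcal/mol over the calculated value and counts as a hit.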